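`[CH2:4]=[NH+:9][CH2-:8].C[C:7](C)=[CH:1]C1OCCO1`

What separates the exo path from the endo path when these two molecules join into one ring?

Begin with the ring of five atoms in which the bonds change: C4, N9, C8, C1 and C7. Here is the reaction as drawn, with those atoms labelled: `[CH2:4]=[NH+:9][CH2-:8].C[C:7](C)=[CH:1]C1OCCO1>>C[C:7]1(C)[CH2:4][NH:9][CH2:8][C@@H:1]1C1OCCO1`. Take the partners one at a time. The molecule `[CH2:4]=[NH+:9][CH2-:8]` is a chain of three atoms, with C4 double-bonded to N9, a positive charge on N9 and a negative charge on C8. The molecule `C[C:7](C)=[CH:1]C1OCCO1` has a double bond between C7 and C1. C7 carries two methyl groups, and C1 carries a ring of two oxygens and three carbons.

Now read the pairing off the labels. Two bonds form: C4-C7 and C8-C1. C4-N9 drops to a single bond, and C7-C1 drops to a single bond. N9 ends up as a neutral ring nitrogen, between C4 and C8, in `CC1(C)CNC[C@@H]1C1OCCO1`.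

Notice what this means for your question. Each path makes those two bonds and arrives at that one product, and the drawing alone leaves them indistinguishable. All we have at the fork is two names, exo and endo, and we need to look at the transition states themselves.

Before we do, a word on terms, as we will talk about the progress of bonds: by bond order is meant the Wiberg bond order in the IAO basis, by charge the IAO charge, at B3LYP-D3(BJ)/def2-SVP. Now keep these questions in mind. How long are the two new bonds at each transition state? Has one of them come further than the other? What barrier does each path show? And where do the two transition states part company?

Start with the exo path. Its optimised transition state has lengths of 2.43 Å for C4-C7 and 2.56 Å for C8-C1 at the exo transition state. On progress, at the exo transition state, C4-C7 and C8-C1 are about equally far along.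

Turn now to the endo path. Here the optimised structure has lengths of 2.53 Å for C4-C7 and 2.48 Å for C8-C1 at the endo transition state. Again for progress, C4-C7 and C8-C1 are about equally far along at the endo transition state.

Energies come next. The setting, unless another is named: electronic energy, ωB97M-V/def2-TZVP//B3LYP-D3(BJ)/def2-SVP, the gas phase, with a barrier measured from the separated molecules. Both paths set out from the two molecules you saw at the start, and the barrier in electronic energy above the separated molecules at ωB97M-V/def2-TZVP//B3LYP-D3(BJ)/def2-SVP in the gas phase on the exo path, 0.6 kcal/mol, and that on the endo path, 0.2 kcal/mol, are about the same. How far apart are those two barriers? The barrier in electronic energy above the separated molecules at ωB97M-V/def2-TZVP//B3LYP-D3(BJ)/def2-SVP in the gas phase of the endo path and that of the exo path lie 0.4 kcal/mol apart, which counts as about the same. Can a winner be named from them? The endo path and the exo path lie too close to name a winner.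

That leaves the structures, and we can take them one question at a time. What happens at the bond between C4 and C7? C4-C7 at the endo transition state, 2.53 Å, is longer than that bond at the exo transition state, 2.43 Å. And at the other new bond? C8-C1 at the endo transition state, 2.48 Å, is shorter than that bond at the exo transition state, 2.56 Å. Do the four carbons that join up carry different charges on the two paths? The two paths are about the same in the charge on C4, the charge on C8, the charge on C7 and the charge on C1, all at the transition state. Where along the path does each transition state stand? The transition state is early in both paths. What about the energy of the whole reaction? The reaction energy in electronic energy between the separate, relaxed molecules of the two sides at ωB97M-V/def2-TZVP//B3LYP-D3(BJ)/def2-SVP in the gas phase on the exo path, -73.3 kcal/mol, and that on the endo path, -73.3 kcal/mol, are about the same.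

One last pair of values remains. The exo path shows a -3.1 kcal/mol barrier in electronic energy above the separated molecules at B3LYP-D3(BJ)/def2-SVP in the gas phase on the exo path. The endo path shows a -4.1 kcal/mol barrier in electronic energy above the separated molecules at B3LYP-D3(BJ)/def2-SVP in the gas phase on the endo path.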